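Bonds to make in `N#CC[N:9]=[N+:8]=[N-:6].COB(OC)[C:4]#[CH:2]>>COB(OC)[c:4]1[n:9](CC#N)[n:8][n:6][cH:2]1`: N9-C4 and N6-C2, two new ones, and the list of bonds to break is empty.

As drawn, from left to right, this step is a 1,3-dipolar cycloaddition of an azide to an alkyne.

The azide is a chain of three nitrogens, N9, N8 and N6, with the formal positive charge on the central N8 and the formal negative charge on the terminal N6. N9 carries a methylene group, and that methylene carries a cyano group. The alkyne has C4 and C2 joined by a triple bond. C2 is the terminal carbon with its hydrogen; C4 carries a boron atom, and the boron carries two methoxy groups. N9-C4 joins the azide nitrogen bearing the methylene to the boron-bearing alkyne carbon, and N6-C2 joins the terminal azide nitrogen to the hydrogen-bearing alkyne carbon. What is new in the product is a five-membered triazole ring of N9, N8, N6, C2 and C4, in which C4 bears the boron group and N9 the cyanomethyl group.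

Electronic energies in the gas phase, barriers from the complex of the two partners; both levels on geometries from B3LYP-D3(BJ)/def2-SVP.

+2.3 kcal/mol: by so much this step's barrier moves from B3LYP-D3(BJ)/def2-SVP, 16.5 kcal/mol, to B3LYP-D3(BJ)/def2-TZVP, 18.8 kcal/mol.

Of its class 34 steps are computed alike: for them that move has a median of +2.0 kcal/mol, and eight of ten lie between +1.6 kcal/mol and +2.3 kcal/mol: this step lies at the upper edge of that span.

What carries over to a next step computed alike is the barrier at B3LYP-D3(BJ)/def2-SVP plus the class's median, with an allowance of 0.4 kcal/mol, as an estimate of the barrier at B3LYP-D3(BJ)/def2-TZVP: eight of ten or more of the counted steps lay inside.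

This step's own barriers, 16.5 kcal/mol at B3LYP-D3(BJ)/def2-SVP and 18.8 kcal/mol at B3LYP-D3(BJ)/def2-TZVP, differ by 2.3 kcal/mol; with the median added the sum reads 18.5 kcal/mol and misses by 0.3 kcal/mol: within the allowance.

The 34 steps counted include this step.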